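`CC(=O)/[CH:3]=[N+:1](/C)[O-:6].N#CC[C:7]#[CH:8]>>CC(=O)[C@@H:3]1[N:1](C)[O:6][CH:8]=[C:7]1CC#N`

`CC(=O)/[CH:3]=[N+:1](/C)[O-:6].CC(C)C[C:7]#[CH:8]>>CC(=O)[C@H:3]1[N:1](C)[O:6][CH:8]=[C:7]1CC(C)C`

Each of the two reactions drawn here, read from left to right, is a 1,3-dipolar cycloaddition of a nitrone to an alkyne.

The cyanomethyl member and the isobutyl member start from the same nitrone. Its carbon C3 carries a hydrogen and an acetyl group and is double-bonded to N1. N1 carries a methyl group and a formal positive charge, and O6, bonded to N1, carries the formal negative charge. The partner in each case is a terminal alkyne: C7 and C8 are joined by a triple bond, and C8 holds a hydrogen. Two bonds form, C3-C7 and O6-C8, and no bond breaks as drawn. C3-N1 drops to a single bond, and C7-C8 drops to a double bond. The one change between the members is the group on C7. In the cyanomethyl member it is a methylene carrying a cyano group; in the isobutyl member it is a methylene carrying an isopropyl end. In each member, that group sits directly on C7, an atom that gains a new bond. Each product is a neutral ring of five atoms, running C3, N1, O6, C8, C7, with the acetyl group on C3, the methyl group on N1 and the varied group on C7.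

The zero of both barriers is the separated molecules; which barrier is the lower is said only for gaps over 1.0 kcal/mol; no structure is optimised anew for either level: the geometries are those of B3LYP-D3(BJ)/def2-SVP; every barrier below is an electronic energy in the gas phase.

At B3LYP-D3(BJ)/def2-SVP, the cyanomethyl member has a barrier of 5.1 kcal/mol and the isobutyl member one of 8.1 kcal/mol; the cyanomethyl member's is the lower by 3.0 kcal/mol.

At ωB97M-V/def2-TZVP one finds a barrier of 9.1 kcal/mol for the cyanomethyl member and of 12.4 kcal/mol for the isobutyl member; between the two lies a gap of 3.3 kcal/mol, the cyanomethyl member being the lower.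

The change from B3LYP-D3(BJ)/def2-SVP to ωB97M-V/def2-TZVP moves the cyanomethyl member's barrier by +4.0 kcal/mol and the isobutyl member's by +4.3 kcal/mol; with its sign, as the isobutyl member's barrier less the cyanomethyl member's, the gap reads +3.0 kcal/mol and then +3.3 kcal/mol: a move of 0.3 kcal/mol.

Taking the counted pairs of the class together, 430 pairs of 410 reactions, a single barrier moves by a median of 4.8 kcal/mol, the gap of a pair by a median of 0.5 kcal/mol, signs left aside; eight of ten gaps stay within 0.9 kcal/mol; the order that is called at B3LYP-D3(BJ)/def2-SVP, in 282 pairs, stands at ωB97M-V/def2-TZVP in 232, is turned round in 1 and is too close to call in 49; this pair is among those counted.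

When a further pair of the class is taken up, the estimate of the gap at ωB97M-V/def2-TZVP is the gap at B3LYP-D3(BJ)/def2-SVP, to within 0.9 kcal/mol in eight cases of ten; a single barrier is another matter: its median move, 4.8 kcal/mol, is at least twice the gap's, 0.5 kcal/mol; how true either level is lies outside these numbers.

For this pair the gap's move is 0.3 kcal/mol: within the 0.9 kcal/mol that covers eight cases of ten; the cyanomethyl member has the lower barrier at B3LYP-D3(BJ)/def2-SVP and at ωB97M-V/def2-TZVP alike: the order holds.

How often such an estimate holds was counted on some computed cases of the class; for further cases it may hold less often.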